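A forecaster sees the drawn structures, the bonds that change, the level and the medium, and sees no number of the calculation. The step as drawn is `Clc1c(Cl)cc2C(=O)N(/C(=C\C)[C:5]([O-:9])=O)C(c2c1)=O.[CH3:8][Br:4]>>C(=C\C)(/[C:5](=O)[O:9][CH3:8])N1C(=O)c2cc(c(Cl)cc2C1=O)Cl.[Br-:4]`. What happens here is a substitution of halide by a carboxylate. The anionic oxygen O9 belongs to the carboxylate group on C5, and C8 is the methyl carbon bonded to Br4. The carboxylate group stands on an alkene carbon that also bears the imide nitrogen. That nitrogen lies in a five-membered ring fused to a benzene ring with two chlorine substituents. The bond O9-C8 forms and C8-Br4 breaks, and bromide is the second product. How high the barrier stands and how long the two changing bonds are at the saddle point cannot be read from these drawings.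

The forecaster judged the carboxylate a weakened nucleophile. It reasoned that the two imide carbonyl groups and the two ring chlorines would withdraw electron density. The forecaster reasoned that the large framework would also spread the negative charge and stabilise it. The substrate should therefore be less reactive than a simple acetate. The electronic energy of the saddle point should lie somewhat above that of the separated species. Bringing two molecules together at standard pressure should cost translational and rotational entropy and add to the free energy. The forecaster inferred its free energy barrier from these two contributions. An exothermic step should favour a somewhat early transition state, and the reduced basicity of the carboxylate should push it back toward the centre. C8-Br4 should be stretched from its normal length, and the forming O9-C8 bond should be long beside a finished ester bond. Such a value should be typical of an anionic displacement at a methyl centre.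

The origin of both geometries and energies is a neural network potential, OrbMol v2. The zero is the separate molecules, in gas-phase free energy (298 K, 1 atm, Grimme's treatment of low modes), unless noted. The calculation yields a reaction energy of -2.5 kcal/mol between the separate, relaxed molecules of both sides. For the climb itself it yields a barrier that comes to 15.1 kcal/mol; the blind guess of 13.0 kcal/mol for the barrier lay 2.1 kcal/mol too low. GFN2-xTB supplied the Wiberg bond orders and the charges. The optimised geometry has an angle O9-C8-Br4 of 176° at the transition state. Its bonds show an O9-C8 bond order of 0.33 at the saddle point and a C8-Br4 bond order of 0.56, beside a C5-O9 bond order of 1.38. The bond to bromine comes with C8-Br4 measuring 1.97 Å in the path's first minimum and C8-Br4 at 2.39 Å in the transition structure. The guess of 2.35 Å for C8-Br4 was 0.04 Å too short. The ester bond shows O9-C8 measuring 1.43 Å in the path's last minimum and O9-C8 at 2.01 Å in the transition structure. The guess of 2.02 Å for O9-C8 proved 0.01 Å too long. The barrier rests on a single initial conformer. The potential was trained to match ωB97M-V with def2-TZVPD.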